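`CC(=O)c1cccc([C:4]#[N+:6][S-:1])c1.Br[C:2]#[CH:8]`

An acetyl-substituted phenyl ring sits on C4 of the nitrile sulfide, a bromine sits on C2 of the alkyne, and a hydrogen sits on C8: `CC(=O)c1cccc([C:4]#[N+:6][S-:1])c1.Br[C:2]#[CH:8]>>CC(=O)c1cccc(-[c:4]2[n:6][s:1][cH:8][c:2]2Br)c1`. The step drawn here, read from left to right, is a 1,3-dipolar cycloaddition of a nitrile sulfide to an alkyne. The nitrile sulfide `CC(=O)c1cccc([C:4]#[N+:6][S-:1])c1` contains a chain of three atoms, C4, N6 and S1, in which C4 is triply bonded to N6 and N6 is singly bonded to S1. As drawn, N6 carries a formal positive charge and S1 a formal negative charge. The acetyl group stands meta to the chain on the phenyl ring, so one ring carbon separates the two substituted ring positions. This acetyl group takes part in none of the bond changes of the step. The alkyne `[CH:8]#[C:2]Br` is bromoacetylene, a molecule of two carbons joined by a triple bond: C2 bears the bromine and C8 bears the terminal hydrogen. Neither carbon carries any other group. Two bonds form in the step. The new bond C4-C2 links the aryl-bearing carbon of the chain to the bromine-bearing carbon of the alkyne, and the new bond S1-C8 links the terminal sulfur to the hydrogen-bearing carbon. C4-N6 and C2-C8, both triple in the reactants, remain as bonds and are no longer triple. The product `CC(=O)c1cccc(-[c:4]2[n:6][s:1][cH:8][c:2]2Br)c1` holds a new five-membered isothiazole ring and carries no formal charge; in it C4 keeps the aryl ring, C2 keeps the bromine and C8 keeps its hydrogen, with C4 and C2 now neighbours. The geometries come from B3LYP-D3(BJ)/def2-SVP; the barriers, electronic energies in the gas phase, count from the separated molecules. Between M06-2X/def2-TZVP and ωB97M-V/def2-TZVP this step's barrier moves by -2.3 kcal/mol: from 13.0 kcal/mol to 10.7 kcal/mol. Eight of ten of the 298 steps of its class computed alike show a move between -2.5 kcal/mol and -1.2 kcal/mol, with a median of -1.8 kcal/mol: this step lies inside that span. Add the class's median to a barrier at M06-2X/def2-TZVP: in eight of ten or more of these steps the sum lay within 0.7 kcal/mol of the barrier at ωB97M-V/def2-TZVP; on a next step of the class allow for as much. For this step the sum is 11.2 kcal/mol and the barrier at ωB97M-V/def2-TZVP 10.7 kcal/mol: 0.5 kcal/mol apart, within the allowance.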